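`Cl[C:9]([CH:6]=[C:2]=[O:5])=[O:8].COC(=O)c1ccc([C:3](C)=[O:7])cc1>>COC(=O)c1ccc([C@@:3]2(C)[O:8][C:9](Cl)=[CH:6][C:2](=[O:5])[O:7]2)cc1`

`Cl[C:9]([CH:6]=[C:2]=[O:5])=[O:8].C[C:3](c1c(F)c(F)c(F)c(F)c1F)=[O:7]>>C[C@:3]1(c2c(F)c(F)c(F)c(F)c2F)[O:8][C:9](Cl)=[CH:6][C:2](=[O:5])[O:7]1`

Taken from left to right as drawn, the one reaction is a [4+2] cycloaddition of an alpha-oxoketene with a carbonyl compound to a 1,3-dioxin-4-one and so is the other.

One group is swapped between the two structures: the aryl group on C3 is 4-(methoxycarbonyl)phenyl in the 4-(methoxycarbonyl)phenyl member and pentafluorophenyl in the pentafluorophenyl member. The left-hand side of each reaction holds two separate molecules. One is the alpha-oxoketene, in which C9 bears chlorine and O8 and is joined through C6 to C2, which carries O5. The other is an aryl methyl ketone with its carbonyl group made up of C3 and O7. The right-hand side holds one molecule with a six-membered ring, running C3, O8, C9, C6, C2, O7 and back to C3. The same two bonds form in both members: O8-C3 and C2-O7. C3-O7 drops to a single bond. O8-C9 drops to a single bond. C6-C2 drops to a single bond. C9-C6 rises to a double bond. The changed group sits directly on C3, one of the atoms whose bonds change: on the left-hand side C3 is the carbonyl carbon, and on the right-hand side it is the ring carbon bonded to both O7 and O8. In the 4-(methoxycarbonyl)phenyl member, the ester group stands further off, on the aryl ring carbon opposite the one bonded to C3. In the pentafluorophenyl member, fluorine stands on all five other carbons of the aryl ring, two of them next to the carbon bonded to C3.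

The same structures, optimised at B3LYP-D3(BJ)/def2-SVP, are used for both kinds of energy, and the harmonic frequencies come from that level; what is compared throughout is the reaction energy at B3LYP-D3(BJ)/def2-SVP in the gas phase; one definition serves both members: right-hand side less left-hand side, taken between the separate, relaxed molecules of the two sides; lower means further towards the negative; at 1.0 kcal/mol or less apart, two reaction energies are too close to call; free energy is meant at 298.15 K, with each molecule as an ideal gas at 1 atm; where two molecules become one, the free motion of two is traded for vibration in one, and the entropy so lost puts the reaction energy in free energy above the electronic one. In electronic energy, -17.7 kcal/mol is computed as the reaction energy of the 4-(methoxycarbonyl)phenyl member, -16.1 kcal/mol as that of the pentafluorophenyl member, so that the 4-(methoxycarbonyl)phenyl member lies 1.6 kcal/mol lower. Taken in free energy, the reaction energy is 0.9 kcal/mol in the 4-(methoxycarbonyl)phenyl member's case and 2.9 kcal/mol in the pentafluorophenyl member's, so that the 4-(methoxycarbonyl)phenyl member lies 2.0 kcal/mol lower. Subtracting the 4-(methoxycarbonyl)phenyl member's reaction energy from the pentafluorophenyl member's gives the energy of a formal exchange: the pentafluorophenyl member's reaction forwards, the 4-(methoxycarbonyl)phenyl member's backwards. Between electronic energy and free energy the shifts in reaction energy are +18.6 kcal/mol for the 4-(methoxycarbonyl)phenyl member, +19.0 kcal/mol for the pentafluorophenyl member; the difference reads +1.6 kcal/mol in electronic energy and +2.0 kcal/mol in free energy and so changes by 0.4 kcal/mol. The count for this class covers 824 pairs built from 468 reactions: by size, reaction energies shift by 19.7 kcal/mol in the median and differences change by 0.4 kcal/mol; eight in ten differences change by no more than 0.8 kcal/mol; ranking is possible in electronic energy for 551 pairs: in free energy the ranking comes out the same in 498, opposite in 3, too close to call in 50; this pair was itself counted. On a further pair from this class, the difference in free energy can be put equal to the one in electronic energy, a rule that is off by 0.8 kcal/mol or less eight times out of ten; of the 551 ranked pairs the ranking survives in 498; one reaction energy alone shifts by 19.7 kcal/mol in the median, at least double the 0.4 kcal/mol of a difference; the 0.8 kcal/mol reflects how the differences scatter, not how accurate the harmonic treatment is. This pair's own difference changes by 0.4 kcal/mol between the two settings, within the rule's 0.8 kcal/mol; the ranking is the same both times: the 4-(methoxycarbonyl)phenyl member lies lower in electronic energy and in free energy.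

How often such an estimate holds was counted on some computed cases of the class; for further cases it may hold less often.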